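`CO[C@:9]1(C2OCCO2)[CH:7]=[CH:2][C:8]1=O`

A: C9 carries a methoxy group and a five-membered ring with two oxygen atoms, and it sits in a four-membered ring right beside the carbonyl carbon C8.

B: And the remaining two ring atoms?

A: C7 and C2, each with one hydrogen and joined by a double bond; C7 is bonded to C9, and C2 to C8. The step as drawn is `CO[C@:9]1(C2OCCO2)[CH:7]=[CH:2][C:8]1=O>>CO/[C:9](C1OCCO1)=[CH:7]/[CH:2]=[C:8]=O`.

B: Which bonds change on the way across?

A: C8-C9 breaks. C8-C2 rises to a double bond, C7-C9 rises to a double bond, and C2-C7 drops to a single bond. The carbonyl oxygen stays on C8, and the methoxy group and the oxygen-bearing ring stay on C9. The step drawn here, read from left to right, is an electrocyclic ring opening of a cyclobutenone to a vinylketene.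

B: Where do the structures behind the numbers come from?

A: The saddle point and the minima on both sides were optimised at B3LYP-D3(BJ)/def2-SVP, and every other level is a single point on those geometries.

B: Then two things are open. How high is the barrier at that level, and how far does it differ at the others?

A: What follows is electronic energy at B3LYP-D3(BJ)/def2-SVP in the gas phase wherever nothing else is named, with each barrier counted from the reactant at its lowest located minimum. For this step the calculation finds a barrier of 24.1 kcal/mol in electronic energy above the reactant at its lowest located minimum at B3LYP-D3(BJ)/def2-SVP in the gas phase.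

B: And the single points, taken name by name?

A: The first single point brings a barrier of 24.1 kcal/mol in electronic energy above the reactant at its lowest located minimum at B3LYP/6-31G(d)//B3LYP-D3(BJ)/def2-SVP in the gas phase. The second brings a barrier of 28.5 kcal/mol in electronic energy above the reactant at its lowest located minimum at ωB97X-D/6-311+G(d,p)//B3LYP-D3(BJ)/def2-SVP in the gas phase.

B: What of the two ends of the step, the reactant and the vinylketene?

A: The step comes out with a -8.4 kcal/mol reaction energy in electronic energy between the separate, relaxed molecules of the two sides at B3LYP-D3(BJ)/def2-SVP in the gas phase. The first single point brings a -6.8 kcal/mol reaction energy in electronic energy between the separate, relaxed molecules of the two sides at B3LYP/6-31G(d)//B3LYP-D3(BJ)/def2-SVP in the gas phase. The second brings a -3.7 kcal/mol reaction energy in electronic energy between the separate, relaxed molecules of the two sides at ωB97X-D/6-311+G(d,p)//B3LYP-D3(BJ)/def2-SVP in the gas phase.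

B: Now each single point against the geometry's own level, in that same order. What is the shift for the barrier?

A: Going from B3LYP-D3(BJ)/def2-SVP to B3LYP/6-31G(d)//B3LYP-D3(BJ)/def2-SVP, in electronic energy in the gas phase, moves the barrier, counted from the reactant at its lowest located minimum, by 0.0 kcal/mol, which counts as about the same.

B: And for the second?

A: Going from B3LYP-D3(BJ)/def2-SVP to ωB97X-D/6-311+G(d,p)//B3LYP-D3(BJ)/def2-SVP, in electronic energy in the gas phase, raises the barrier, counted from the reactant at its lowest located minimum, by 4.4 kcal/mol.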